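How far can I get with `C[C:3]1=[CH:2][CH:4]=[CH:1]CC1.CC(=O)[C:7]#[CH:6]>>CC(=O)[C:7]1=[CH:6][C@H:1]2CC[C@:3]1(C)[CH:2]=[CH:4]2` from the structures alone, and what does the calculation make of it?

The forecaster reasoned from the start that the acetyl group on C7 would polarise the triple bond and leave C6 as the accepting end. It reasoned next that the methyl group on C3 would push electron density toward the opposite diene end, C1. C3 was also expected to be the harder end to reach, since it would become a quaternary centre. The forecaster concluded that C1-C6 should be short at the transition state and that C3-C7 should be considerably longer. The forecaster reasoned that the ring would lock the diene in its reactive planar conformation, and that the acetyl group would activate the alkyne. It expected a barrier somewhat below what an unactivated pair would need. The forecaster reasoned that turning a triple bond and two double bonds into a ring with two new sigma bonds would release a great deal of energy, so the transition state should sit early, with both forming bonds still long.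

Now let us take the step as drawn.

As drawn, from left to right, this step is a Diels-Alder reaction with an alkyne as the dienophile.

Turning an acyl group about its bond to the alkyne carbon can give more than one saddle point, and only one of them is given here, so its barrier is not shown to be the lowest; in a check of twelve reactions of ester and ketone alkynes (b3lyp-d3bj with def2-svp, three starts each, one group turned) two or three were found, the next about as high as the lowest on ten.

Partner A is `C[C:3]1=[CH:2][CH:4]=[CH:1]CC1`, which bears C1, C2, C3 and C4, and partner B is `[CH:6]#[C:7]C(C)=O`, which bears C6 and C7. In partner A the diene runs from C3 through C2 and C4 to C1, with the methyl group on C3, and in partner B the acetyl group stands on C7. Two bonds form, C1-C6 and C3-C7, and they close a new ring. C2-C4 rises to a double bond, C3-C2 and C4-C1 each drop to a single bond, and C7-C6 ends as a double bond.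

Start with the geometry, since that is what you can picture. The yardstick for the new bonds is C1-C6 measuring 1.51 Å at the product end of the path and C3-C7 measuring 1.54 Å. The optimised saddle structure has C1-C6 measuring 1.97 Å at the transition state. The forecast of 2.15 Å for C1-C6 was 0.18 Å too long. At the methyl-bearing carbon, the new contact is C3-C7 measuring 2.97 Å. The forecast of 2.60 Å for C3-C7 was 0.37 Å too short.

How far have the bonds come at that point? The bond orders are of Wiberg's kind, in the IAO basis and the charges are IAO charges, at B3LYP-D3(BJ)/def2-SVP. The forming bonds carry a bond order of 0.45 for C1-C6 at the transition state and a bond order of 0.10 for C3-C7. The carbons of the old diene show a bond order of 1.30 for C2-C4, a bond order of 1.57 for C3-C2 and a bond order of 1.41 for C4-C1. Put as progress, C1-C6 has covered 45% of the way to its product bond order, and C3-C7 has covered 10% of the way to its product bond order. On average the two forming bonds stand at 27% of their change in bond order. On the position of the saddle point, the blind forecast that the transition state would be early holds: the saddle point is early. The path runs in two stages through a single transition state, with no minimum between them. The motion across the saddle is a single imaginary frequency of 458i cm-1, and C1-C6 makes up 97% of the stretching of the two forming bonds in the imaginary mode.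

Next, look at the electrons. Among the orbitals of the separate partners, the gap from the HOMO of partner A to the LUMO of partner B at B3LYP-D3(BJ)/def2-SVP, 3.8 eV, is smaller than the gap from the HOMO of partner B to the LUMO of partner A at B3LYP-D3(BJ)/def2-SVP, 6.8 eV. As for charge, partner A has given up 0.25 e of charge at the transition state, and partner B has taken up 0.25 e of charge at the transition state.

That leaves the energies. For these, unless something else is named, barriers are counted from the separated molecules and given in electronic energy, in the gas phase, at ωB97M-V/def2-TZVP//B3LYP-D3(BJ)/def2-SVP. What does it cost to bend the two partners into their saddle shapes? The electronic distortion energy of partner A at B3LYP-D3(BJ)/def2-SVP in the gas phase, 12.6 kcal/mol, and that of partner B, 12.3 kcal/mol, are about the same. Set against that stands an electronic interaction energy of -18.9 kcal/mol between the two distorted partners at the transition state at B3LYP-D3(BJ)/def2-SVP in the gas phase. For the whole step the calculation has a reaction energy that comes to -52.8 kcal/mol in electronic energy between the separate, relaxed molecules of the two sides at ωB97M-V/def2-TZVP//B3LYP-D3(BJ)/def2-SVP in the gas phase. One figure for the climb is a barrier of 6.1 kcal/mol in electronic energy above the separated molecules at B3LYP-D3(BJ)/def2-SVP in the gas phase. The other is a barrier of 15.8 kcal/mol in electronic energy above the separated molecules at ωB97M-V/def2-TZVP//B3LYP-D3(BJ)/def2-SVP in the gas phase. The blind forecast of 19.0 kcal/mol for the barrier in electronic energy above the separated molecules at ωB97M-V/def2-TZVP//B3LYP-D3(BJ)/def2-SVP in the gas phase was 3.2 kcal/mol too high.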